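Start with what is drawn. In `CC[C:5](C)=[N+:8]=[N-:2]` the diazo carbon C5 carries an ethyl and a methyl group. C5 is bonded to N8, and N8 to the terminal nitrogen N2, which carries no group. In `N#CC[CH:9]=[CH2:3]` the double bond joins C3, a bare methylene end, to C9, which bears the cyanomethyl group.

Two ends on each partner means two ways to pair them. In paths 1 and 2, C5-C3 and N2-C9 form: `CC[C:5](C)=[N+:8]=[N-:2].N#CC[CH:9]=[CH2:3]>>CC[C@:5]1(C)[N:8]=[N:2][C@H:9](CC#N)[CH2:3]1`. In paths 3 and 4, C5-C9 and N2-C3 form: `CC[C:5](C)=[N+:8]=[N-:2].N#CC[CH:9]=[CH2:3]>>CC[C@@:5]1(C)[N:8]=[N:2][CH2:3][C@@H:9]1CC#N`. All four close a five-membered ring with a nitrogen-nitrogen double bond. In every path C3-C9 and C5-N8 each drop to a single bond. Paths 1 and 2 share their bonds, and their products `CC[C@@:5]1(C)[CH2:3][C@@H:9](CC#N)[N:2]=[N:8]1` and `CC[C@:5]1(C)[CH2:3][C@@H:9](CC#N)[N:2]=[N:8]1` differ in the configuration at C5. Paths 3 and 4 share their bonds as well, and their products `CC[C@@:5]1(C)[N:8]=[N:2][CH2:3][C@@H:9]1CC#N` and `CC[C@@:5]1(C)[N:8]=[N:2][CH2:3][C@H:9]1CC#N` differ in the configuration at C9.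

From the structures one would expect regiochemistry to be the main divider. The forecaster reasoned that C5 should bond to the bare end C3, with the slim N2 going to the substituted C9. It expected that paths 3 and 4 would lie clearly above paths 1 and 2, since C5 would have to bond to C9 and build two adjacent branched centres at once. Within each pair the ethyl group should prefer to stand opposite the cyanomethyl group. The forecaster judged that path 2 would have these two groups on opposite faces and path 1 on the same face, and that path 2 should lie a little below path 1. The forecaster reasoned that the same choice would weigh more on adjacent ring carbons. It mistakenly took path 4 to have them trans and path 3 cis, though the drawn products show the reverse, and so expected that path 3 would be the highest of all.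

What follows is electronic energy at ωB97M-V/def2-TZVP on geometries from B3LYP-D3(BJ)/def2-SVP in the gas phase wherever nothing else is named, with each barrier counted from the separated molecules. The blind forecast that the barriers would rise in the order path 2, path 1, path 4 and path 3 holds as far as the calculation tells them apart: in rising order of the barrier in electronic energy above the separated molecules at ωB97M-V/def2-TZVP//B3LYP-D3(BJ)/def2-SVP in the gas phase: path 1, 8.4 kcal/mol, and path 2, 8.4 kcal/mol, about the same; path 3, 11.9 kcal/mol, and path 4, 12.1 kcal/mol, about the same.

Across the series the calculation has a range of 3.7 kcal/mol between the lowest and the highest value of the barrier in electronic energy above the separated molecules at ωB97M-V/def2-TZVP//B3LYP-D3(BJ)/def2-SVP in the gas phase in the series. Take paths 1 and 2 as a pair. The barrier in electronic energy above the separated molecules at ωB97M-V/def2-TZVP//B3LYP-D3(BJ)/def2-SVP in the gas phase of path 1 and that of path 2 lie 0.0 kcal/mol apart, which counts as about the same, and path 2 and path 1 lie too close to name a winner. Set against path 3, the barrier in electronic energy above the separated molecules at ωB97M-V/def2-TZVP//B3LYP-D3(BJ)/def2-SVP in the gas phase of path 2 lies 3.5 kcal/mol below that of path 3. Set against path 4, the barrier in electronic energy above the separated molecules at ωB97M-V/def2-TZVP//B3LYP-D3(BJ)/def2-SVP in the gas phase of path 2 lies 3.7 kcal/mol below that of path 4.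

How far have the bonds come at these saddle points? By bond order is meant the Wiberg bond order in the IAO basis, at B3LYP-D3(BJ)/def2-SVP. The transition state is early in all four paths. For path 1, C5-C3 stands at 36% of its change in bond order at the transition state of path 1, and N2-C9 stands at 29% of its change in bond order. On path 2, C5-C3 stands at 36% of its change in bond order at the transition state of path 2, and N2-C9 stands at 29% of its change in bond order.

Now the other regiochemistry. On path 3, C5-C9 stands at 35% of its change in bond order at the transition state of path 3, and N2-C3 stands at 33% of its change in bond order. C5-C9 and N2-C3 are about equally far along at the transition state of path 3. On path 4, C5-C9 stands at 35% of its change in bond order at the transition state of path 4, and N2-C3 stands at 33% of its change in bond order. C5-C9 and N2-C3 are about equally far along at the transition state of path 4. For the balance between the two forming bonds, in rising order of the synchronicity at the transition state: path 1, 0.89, and path 2, 0.89, about the same; path 3, 0.97, and path 4, 0.97, about the same.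

Now the reaction energies. In rising order of the reaction energy in electronic energy between the separate, relaxed molecules of the two sides at ωB97M-V/def2-TZVP//B3LYP-D3(BJ)/def2-SVP in the gas phase: path 2, -45.2 kcal/mol, and path 1, -44.5 kcal/mol, about the same; path 3, -42.4 kcal/mol, and path 4, -41.6 kcal/mol, about the same.

Does the reaction energy go along with the barrier here?

Among the four paths, in every pair that differs in both, the lower barrier in electronic energy above the separated molecules at ωB97M-V/def2-TZVP//B3LYP-D3(BJ)/def2-SVP in the gas phase goes with the lower reaction energy between the separate, relaxed molecules of the two sides.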